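We start at the reactant end of the path, with the two molecules as drawn on the board: `[CH2:4]=[N+:5]=[N-:1].C[C:9]#[C:7]C1OCCO1>>C[C:9]1=[C:7](C2OCCO2)[CH2:4][N:5]=[N:1]1`. The step drawn here, read from left to right, is a 1,3-dipolar cycloaddition of a diazo compound to an alkyne. Let us read the left side slowly. One molecule is a chain of three atoms: the methylene carbon C4 is bonded to N5, which carries the positive formal charge, and N5 is bonded to the terminal N1, which carries the negative one. In the other molecule, C7 and C9 share the triple bond. C9 bears a methyl group, and C7 bears a ring of five atoms with two oxygens in it.

Now the right side. C4 is joined to C7 and N1 is joined to C9, so a new ring of five atoms closes, made up of C4, N5, N1, C9 and C7. Two bonds form, C4-C7 and N1-C9, and no bond breaks as drawn. C4-N5 drops to a single bond, and C7-C9 is drawn double in the new ring. The ring with the two oxygens stays on C7 on both sides of the arrow.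

We want three things from this path: where the transition state lies, how high it stands, and how far the bond changes have come there. We fix our terms on the board. The setting, unless another is named: electronic energy, B3LYP-D3(BJ)/def2-SVP, the gas phase, with a barrier measured from the complex of the two partners. We also agree that by bond order is meant the Wiberg bond order in the IAO basis, by charge the IAO charge.

Where does the transition state lie? The transition state lies at 31% of the stretch of the path in which the bonds change. Let us look at C4-C7 and N1-C9 at that place: once 31% of the stretch of the path in which the bonds change lies behind, the electronic energy at B3LYP-D3(BJ)/def2-SVP in the gas phase has come to 19.5 kcal/mol above the complex of the two partners; C4-C7 measures 2.23 Å (bond order 0.30), N1-C9 measures 2.39 Å (0.23).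

How high is the barrier? The calculation finds a barrier of 19.5 kcal/mol above the complex of the two partners, in electronic energy at B3LYP-D3(BJ)/def2-SVP in the gas phase. Right beside it we write a barrier of 20.2 kcal/mol above the complex of the two partners, in electronic energy at ωB97M-V/def2-TZVP//B3LYP-D3(BJ)/def2-SVP in the gas phase.

How far have the bond changes come at the transition state? Judged by how far the bond changes have come at the transition state, 25% on average (under 40% early, over 60% late), the transition state is early; the per cent of the stretch says where it lies on the way, which is another measure. Along the path the bonds change in one stage.

Next we look at C4-C7 and N1-C9 once more: once 74% of the stretch of the path in which the bonds change lies behind, the electronic energy at B3LYP-D3(BJ)/def2-SVP in the gas phase has come to 12.9 kcal/mol below the complex of the two partners; C4-C7 measures 1.65 Å (bond order 0.90), N1-C9 measures 1.93 Å (0.73).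

At 74% of that stretch the path is not yet at its end: the energy there lies 36.0 kcal/mol above the minimum at the product end of the path. The step comes out with a reaction energy of -48.9 kcal/mol between the minima at the two ends of the path, in electronic energy at B3LYP-D3(BJ)/def2-SVP in the gas phase.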